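We begin with what the forecaster could see: the drawn structures and the bonds that change, with no number from any calculation. Here is the step on our board: `CC(C)c1cc(-c2nc(on2)-c2cc(n[c:2]([Cl:8])c2)OC)nc2c1c(C)nn2C.c1n[n-:6]cc1>>n1(nc(c2c(cc(-c3noc(n3)-c3cc(OC)n[c:2](c3)-[n:6]3nccc3)nc12)C(C)C)C)C.[Cl-:8]`. What happens here is an attack of an anionic nucleophile at an aromatic carbon that bears a halogen.

Let us read the drawing together. The substrate carries a six-membered ring with one ring nitrogen. C2 of that ring bears Cl8 and stands next to the ring nitrogen, and the methoxy group sits on the other carbon beside that nitrogen. The pyrazolide is a five-membered ring, and N6 bears its formal negative charge. In the product C2 bears N6, and chloride is the second product. So C2-N6 forms and C2-Cl8 breaks.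

The forecaster reasoned that the ring nitrogen beside C2 would take up the incoming negative charge. The forecaster judged that the delocalised pyrazolide would be only a moderate nucleophile. The forecaster argued that the partners would have to give up their mutual binding in the gas phase, and that the attacked ring would have to give up its aromatic character. The forecaster expected the large substrate to spread the charge well. Chloride should be a good leaving group, and the addition adduct should be no deep intermediate. The forecaster pictured one transition state with the bond to nitrogen largely made and the bond to chlorine stretched but intact.

Now we turn to the calculation. A neural network potential named OrbMol v2 provided both geometries and energies. On the board we note that gas-phase free energy (low modes after Grimme, 1 atm and 298 K) is meant, counted from the complex of the two partners.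

How high does the step stand? The climb comes out as a 10.3 kcal/mol barrier. The blind forecast of 16.0 kcal/mol for the barrier lies 5.7 kcal/mol over the calculated value. Beside it we write a reaction energy of -33.4 kcal/mol from start to end of the path, where the products lie together as one complex. Only one starting conformer and arrangement of the partners was followed.

Next we look at the saddle point itself, and we note that GFN2-xTB provided charges and Wiberg bond orders. The pyrazolide has given up electron density at the saddle point, and the substrate has taken up electron density at the saddle point. The two changing bonds carry a C2-N6 bond order of 0.38 at the saddle and a C2-Cl8 bond order of 0.90.

Now the lengths go up on the board. For the new bond to nitrogen we write down a C2-N6 distance of 1.41 Å at the product end, and next to it a C2-N6 distance of 1.98 Å in the transition structure. The guess of 1.82 Å for C2-N6 is 0.16 Å shorter than the calculated value. For the bond to chlorine we put up a C2-Cl8 distance of 1.75 Å at the reactant end, and next to it a C2-Cl8 distance of 1.79 Å at the transition state. The guess of 2.07 Å for C2-Cl8 is 0.28 Å longer than the calculated value. The potential approximates ωB97M-V in def2-TZVPD. A shift fitted to DFT on related steps lowered the energy of the saddle point by three tenths of a kcal/mol.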